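A forecaster with only the structures would look first at the sulfur atom and its three neighbours. The step as drawn is `C[S@@:7]([CH2:3][C:4](Cl)=[CH2:5])=[N:2]C(=O)c1ccncc1>>C[S:7][N:2](C(=O)c1ccncc1)[CH2:5][C:4](Cl)=[CH2:3]`.

As drawn, from left to right, this step is a [2,3] rearrangement of an allyl sulfilimine to an N-allyl sulfenamide.

Which bonds change can be read off the drawing. C5-N2 forms and C3-S7 breaks in the same step, while C5-C4 and S7-N2 each drop to a single bond and C4-C3 rises to a double bond. The methyl group stays on S7, and the acyl group with its pyridine ring stays on N2.

How high should the climb be? The forecaster reasoned that the acyl group on N2 would make the nitrogen a little less nucleophilic and raise the barrier slightly. It reasoned that the same group would also weaken the carbon-sulfur bond. The forecaster judged that the two effects of the chlorine on C4 would roughly cancel. The forecaster inferred a figure for the barrier from these considerations.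

What should the transition state look like? The forecaster argued that the step should be distinctly exergonic because a weak carbon-sulfur bond would give way to a strong carbon-nitrogen bond. It reasoned that this driving force would push the transition state toward the reactant side. The forecaster pictured the carbon-sulfur bond long and substantially broken and the carbon-nitrogen bond still forming. The forecaster concluded that the transition state should be early.

The barrier comes next, and for the energies, unless something else is named, an energy here is a free energy (harmonic, 1 M) at ωB97M-V/def2-TZVP on geometries from B3LYP-D3(BJ)/def2-SVP in the gas phase and a barrier is counted from the reactant at its lowest located minimum. The calculation gives a barrier of 27.1 kcal/mol in free energy (harmonic, 1 M) above the reactant at its lowest located minimum at ωB97M-V/def2-TZVP//B3LYP-D3(BJ)/def2-SVP in the gas phase. The blind forecast of 22.0 kcal/mol for the barrier in free energy (harmonic, 1 M) above the reactant at its lowest located minimum at ωB97M-V/def2-TZVP//B3LYP-D3(BJ)/def2-SVP in the gas phase came out 5.1 kcal/mol too low.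

What lies at the end of the path? The step closes with a reaction energy that comes to -15.7 kcal/mol in free energy (harmonic, 1 M) between the reactant and the product, each at its lowest located minimum at ωB97M-V/def2-TZVP//B3LYP-D3(BJ)/def2-SVP in the gas phase.

Which distances mark the summit? The bond that breaks opens the path with C3-S7 at 1.88 Å at the reactant end of the path and passes through C3-S7 at 2.42 Å at the transition state. The forecast of 2.35 Å for C3-S7 came out 0.07 Å too short, which counts as a hit. The other bond ends the path as C5-N2 at 1.46 Å at the product end of the path and passes the summit as C5-N2 at 2.33 Å at the transition state. The forecast of 2.15 Å for C5-N2 came out 0.18 Å too short.

How does the charge on the reacting atoms stand along the way? Here by bond order is meant the Wiberg bond order in the IAO basis, by charge the IAO charge, at B3LYP-D3(BJ)/def2-SVP. In the computed structures, sulfur carries 0.86 e on S7 at the reactant end of the path and then 0.59 e on S7 at the transition state. The nitrogen carries -0.67 e on N2 at the reactant end of the path and then -0.56 e on N2 at the transition state. The two ends of the allyl chain have -0.36 e on C3 at the reactant end of the path and then -0.27 e on C3 at the transition state, and -0.28 e on C5 at the reactant end of the path and then -0.22 e on C5 at the transition state.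

How far have the bonds come at the summit? The two that form and break show a bond order of 0.25 for C5-N2 and a bond order of 0.40 for C3-S7. Inside the allyl chain stand a bond order of 1.39 for C4-C3 and a bond order of 1.52 for C5-C4. C5-N2 has made 25% of its change in bond order, and C3-S7 has made 52% of its change in bond order. At the transition state, C5-N2 is less advanced than C3-S7. Along the path the bonds change in one stage, and along the path C3-S7 changes before C5-N2. On average the two forming and breaking bonds stand at 39% of their change in bond order at the transition state. The blind forecast that the transition state would be early holds: the saddle point is early.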